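Which bonds have to go in `N#Cc1ccc([C@@:3]2(C(F)(F)F)[CH2:9][C:4](=O)[O:5]2)cc1>>N#Cc1ccc([C:3](C(F)(F)F)=[CH2:9])cc1.O=[C:4]=[O:5]`? Two of them break, C9-C4 and C3-O5, and none has to be made between atoms that start apart. Read the left side with me. C3, C9, C4 and O5 make a ring of four atoms. C3 carries the trifluoromethyl group and a benzene ring with a cyano group on it, and C4 carries the carbonyl oxygen. Cut that ring at the two bonds and you have two molecules. C9-C3 rises to a double bond, and that is the alkene. O5-C4 rises to a double bond, and that is carbon dioxide.

The step drawn here, read from left to right, is a loss of carbon dioxide from a beta-lactone ([2+2] cycloreversion to an alkene).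

Where was the saddle point of this step found? Its geometry and the minima on both sides were optimised at B3LYP-D3(BJ)/def2-SVP, and every other level you meet below is a single point on those geometries. That leaves two questions open for you. How high is the barrier at each level? And how far does the number differ from one level to the next?

Before any number, fix the convention: barriers are counted from the reactant at its lowest located minimum; unless something else is named they are given in electronic energy, in the gas phase, at B3LYP-D3(BJ)/def2-SVP.

Take the shifts in turn. Begin with the dispersion term: at B3LYP-D3(BJ)/def2-SVP, in electronic energy, the D3(BJ) dispersion term moves the barrier, counted from the reactant at its lowest located minimum, by 1.0 kcal/mol, which counts as about the same. Now keep the functional and swap the basis set: going from B3LYP-D3(BJ)/def2-SVP to B3LYP-D3(BJ)/6-31G(d)//B3LYP-D3(BJ)/def2-SVP, in electronic energy in the gas phase, lowers the barrier, counted from the reactant at its lowest located minimum, by 1.4 kcal/mol. What happens when functional and basis set both change? The calculation gives this: going from B3LYP-D3(BJ)/def2-SVP to M06-2X/def2-TZVP//B3LYP-D3(BJ)/def2-SVP, in electronic energy in the gas phase, raises the barrier, counted from the reactant at its lowest located minimum, by 8.4 kcal/mol. And a new functional on the original basis set? Here, going from B3LYP-D3(BJ)/def2-SVP to ωB97X-D/def2-SVP//B3LYP-D3(BJ)/def2-SVP, in electronic energy in the gas phase, raises the barrier, counted from the reactant at its lowest located minimum, by 9.9 kcal/mol.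

Now the barriers themselves, with the levels taken in the same order. On the geometries optimised at B3LYP-D3(BJ)/def2-SVP, the saddle point's and those of the minima on both sides, the barrier in electronic energy above the reactant at its lowest located minimum in the gas phase comes to 39.2 kcal/mol at B3LYP-D3(BJ)/def2-SVP, 40.2 kcal/mol at B3LYP/def2-SVP, 37.8 kcal/mol at B3LYP-D3(BJ)/6-31G(d), 47.6 kcal/mol at M06-2X/def2-TZVP and 49.1 kcal/mol at ωB97X-D/def2-SVP.

What about the far end of the step, the two separate product molecules set against the reactant? Take the reaction energies in that same order of levels. The geometry's own level gives a reaction energy in electronic energy between the separate, relaxed molecules of the two sides at B3LYP-D3(BJ)/def2-SVP in the gas phase that comes to -10.8 kcal/mol. Next in line stands a reaction energy in electronic energy between the separate, relaxed molecules of the two sides at B3LYP/def2-SVP//B3LYP-D3(BJ)/def2-SVP in the gas phase that comes to -15.0 kcal/mol. The swap of basis set brings a reaction energy in electronic energy between the separate, relaxed molecules of the two sides at B3LYP-D3(BJ)/6-31G(d)//B3LYP-D3(BJ)/def2-SVP in the gas phase that comes to -9.6 kcal/mol. The next level in the row brings a reaction energy in electronic energy between the separate, relaxed molecules of the two sides at M06-2X/def2-TZVP//B3LYP-D3(BJ)/def2-SVP in the gas phase that comes to -11.7 kcal/mol. And the row closes with a reaction energy in electronic energy between the separate, relaxed molecules of the two sides at ωB97X-D/def2-SVP//B3LYP-D3(BJ)/def2-SVP in the gas phase that comes to -6.4 kcal/mol.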